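`CC[C:5]#[N+:4][N-:1]/[C:9](OC)=[N:3]/C`

How far apart are C5 and N3 at the top of the climb that closes this ring, and how high is that climb? Look at the step as drawn: `CC[C:5]#[N+:4][N-:1]/[C:9](OC)=[N:3]/C>>CC[c:5]1[n:4][n:1][c:9](OC)[n:3]1C`.

As drawn, from left to right, this step is a ring closure of an N-imidoyl nitrile imine to a 4H-1,2,4-triazole.

Start on the left. What do you see? An open chain. C5 carries the ethyl group and is triple-bonded to N4, which bears the formal plus charge. N4 is joined to N1, which bears the formal minus charge, and N1 is joined to C9. C9 carries the methoxy group and is double-bonded to N3, and N3 carries the methyl group. Now look to the right: the product has a five-membered ring.

Which bonds have to change? C5-N3 forms, and no bond breaks. The rest of the work lies along the chain: C5-N4 drops to a double bond, C9-N3 drops to a single bond, and N1-C9 gains double-bond character. So ask yourself three things. How long is the new bond at the transition state? How far have these bonds travelled by then? Does charge shift between the two ends of the chain?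

Take the distance. The optimised structure has a C5-N3 distance of 2.47 Å at the transition state, and you can set that beside a C5-N3 distance of 1.39 Å at the product end of the path. For what comes next, the charges are IAO charges and the bond orders are of Wiberg's kind, in the IAO basis, at B3LYP-D3(BJ)/def2-SVP. How far has the new bond come? The transition state shows a bond order of 0.17 for C5-N3 at the transition state, and C5-N3 has made 11% of its change in bond order. Along the chain, the same structure has a bond order of 2.24 for C5-N4, a bond order of 1.64 for C9-N3 and a bond order of 1.14 for N1-C9. Where does this put the transition state on the path? In the calculation, the saddle point is early, and the path has a single stage.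

What about the charges at the two ends? The open chain has N3 with a charge of -0.41 e at the reactant end of the path and C5 with a charge of 0.06 e. The transition state has N3 with a charge of -0.40 e at the transition state and C5 with a charge of 0.14 e.

Now for the climb itself. From here on, energies are given in electronic energy with zero-point energy at ωB97M-V/def2-TZVP//B3LYP-D3(BJ)/def2-SVP in the gas phase and a barrier is counted from the minimum at the reactant end of the path, unless something else is named. How high is it? The calculation puts the step at a 3.6 kcal/mol barrier in electronic energy with zero-point energy above the minimum at the reactant end of the path at ωB97M-V/def2-TZVP//B3LYP-D3(BJ)/def2-SVP in the gas phase. And where does the step end? The path arrives at `CCc1nnc(OC)n1C`, with a reaction energy of -56.5 kcal/mol in electronic energy with zero-point energy between the minima at the two ends of the path at ωB97M-V/def2-TZVP//B3LYP-D3(BJ)/def2-SVP in the gas phase.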